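Take nothing on trust here; begin with what is drawn. At the reactant end of the path stands `COCCN(C)O`, written with labels as `CN(O)[CH2:4][CH2:2][O:3][CH3:6]`. The chain runs from C4, which carries H4 and the nitrogen, through the methylene C2 to the ether oxygen O3, and on to the methyl carbon C6, which carries H6. The products are three molecules: `C=CN(C)O`, `C=O` and `[H][H]`.

What must happen to the bonds is read off these drawings. C4-H4 breaks. C6-H6 breaks. C2-O3 breaks. H4-H6 forms, a new bond between two hydrogens that sit on different carbons of the chain. C2-C4 rises to a double bond, and C6-O3 rises to a double bond as well. The reacting atoms H6, C6, O3, C2, C4 and H4 close a ring of six atoms at the transition state.

That leaves the questions a doubter has to put. Do these changes come in one sweep or in several episodes? Where on the path does the transition state lie? How high is the climb? And what is left of the old bonds at the product end?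

Before any number is quoted, its meaning has to be fixed: bond orders are Wiberg bond orders in the IAO basis. For the energies likewise, the level is B3LYP-D3(BJ)/def2-SVP in the gas phase and the energies are given in electronic energy, unless something else is named; a barrier is counted from the minimum at the reactant end of the path.

On the matter of episodes, along the path the bonds change in one stage.

Now to the middle of the stretch. The things to inspect there are the distance between the two hydrogens, the grip each carbon still has on its own hydrogen, and the state of the ether link. In the calculation, at 50% of the stretch of the path in which the bonds change the electronic energy at B3LYP-D3(BJ)/def2-SVP in the gas phase is 71.8 kcal/mol above the minimum at the reactant end of the path, with H4-H6 at 1.20 Å (bond order 0.15), C4-H4 at 1.24 Å (0.65), C2-O3 at 2.21 Å (0.45), C6-H6 at 1.21 Å (0.74).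

Is that point the top? As to the location of the saddle, the transition state lies at 58% of the stretch of the path in which the bonds change. By another yardstick, judged by how far the bond changes have come, the transition state is central. A sceptic then asks whether all members of the ring stand equally at the saddle. For one pair the computed bond orders give a verdict: at the transition state, H4-H6 is less advanced than C2-O3. For a second pair, at the transition state, C6-H6 is less advanced than C2-O3.

How high is the top? The path itself has a barrier in electronic energy above the minimum at the reactant end of the path at B3LYP-D3(BJ)/def2-SVP in the gas phase that comes to 76.4 kcal/mol. Does that figure survive a change of method on the same geometry? The single-point energy yields a barrier in electronic energy above the minimum at the reactant end of the path at ωB97M-V/def2-TZVP//B3LYP-D3(BJ)/def2-SVP in the gas phase that comes to 85.4 kcal/mol.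

What remains is the far end of the stretch. The things to check there are the bond between the two hydrogens and the three old contacts of the chain. Close to the product end, at 97% of the stretch of the path in which the bonds change the electronic energy at B3LYP-D3(BJ)/def2-SVP in the gas phase is 55.4 kcal/mol above the minimum at the reactant end of the path, with H4-H6 at 0.77 Å (bond order 0.90), C4-H4 at 2.00 Å (0.05), C2-O3 at 2.40 Å (0.05), C6-H6 at 2.04 Å (0.05).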